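Notes to self on one step: `c1ccc([C:2]([CH:7]=[C:1]=[O:4])=[O:8])cc1.CCC[CH:5]=[O:6]>>CCC[C@H:5]1[O:8][C:2](c2ccccc2)=[CH:7][C:1](=[O:4])[O:6]1`.

The forecaster pictured a four-atom chain from O8 through C2 and C7 to C1, with the carbonyl of C5 and O6 as the two-atom component. The step drawn here, read from left to right, is a [4+2] cycloaddition of an alpha-oxoketene with a carbonyl compound to a 1,3-dioxin-4-one. Partner A is `[O:4]=[C:1]=[CH:7][C:2](=[O:8])c1ccccc1`, which bears C1, C2, O4, C7 and O8, and partner B is `CCC[CH:5]=[O:6]`, which bears C5 and O6.

Reading the drawing: O8-C5 and C1-O6 form. O8-C2 drops to a single bond, C7-C1 drops to a single bond, C5-O6 drops to a single bond, and C2-C7 rises to a double bond. The phenyl group stays on C2 and the propyl group stays on C5. The product is a six-membered ring.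

The forecaster reasoned that each new bond would come from an oxygen lone pair attacking an electrophilic carbon. It reasoned that C1 was by far the most electrophilic site, and that O6 should lead for that reason. The forecaster thought O8 only a modest nucleophile and C5 only a moderate electrophile, so O8-C5 should trail. C1-O6 should be far along at the transition state, while O8-C5 should still be long. The forecaster judged partner A reactive, and it expected a barrier that the partners could cross readily once the cost of bringing them together was absorbed into the complex. It also expected an early transition state, with the leading bond partly formed and the trailing bond still long.

Now the calculation. It locates a transition state with a single imaginary frequency of 118i cm-1. Its geometry has O8-C5 at 2.32 Å at the transition state; the forecast of 2.35 Å for O8-C5 came out 0.03 Å too long, which counts as a hit. The second forming bond comes out as C1-O6 at 2.12 Å; the forecast of 1.85 Å for C1-O6 came out 0.27 Å too short. For scale, the closed ring has O8-C5 at 1.43 Å at the product end of the path and C1-O6 at 1.38 Å.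

Next, the height of the step. What follows is free energy (harmonic, 1 atm) at ωB97M-V/def2-TZVP on geometries from B3LYP-D3(BJ)/def2-SVP in the gas phase wherever nothing else is named, with each barrier counted from the complex of the two partners. The climb comes out as an 11.2 kcal/mol barrier in free energy (harmonic, 1 atm) above the complex of the two partners at ωB97M-V/def2-TZVP//B3LYP-D3(BJ)/def2-SVP in the gas phase. The blind forecast of 17.0 kcal/mol for the barrier in free energy (harmonic, 1 atm) above the complex of the two partners at ωB97M-V/def2-TZVP//B3LYP-D3(BJ)/def2-SVP in the gas phase came out 5.8 kcal/mol too high. Beyond the barrier lies a -18.8 kcal/mol reaction energy in free energy (harmonic, 1 atm) between the minima at the two ends of the path at ωB97M-V/def2-TZVP//B3LYP-D3(BJ)/def2-SVP in the gas phase.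

That leaves the look of the transition state, so bonding and charge come next. By bond order is meant the Wiberg bond order in the IAO basis, by charge the IAO charge, at B3LYP-D3(BJ)/def2-SVP. The new bonds appear as O8-C5 with a bond order of 0.11 at the transition state and C1-O6 with a bond order of 0.19. The bonds already in place show O8-C2 with a bond order of 1.64, C7-C1 with a bond order of 1.49 and C5-O6 with a bond order of 1.75. Next to them stand C2-C7 with a bond order of 1.16 and O4-C1 with a bond order of 2.05. Between the two molecules, partner A has taken up 0.07 e of charge at the transition state, and partner B has given up 0.07 e of charge at the transition state. Turning to the motion itself, O8-C5 makes up 29% of the stretching of the two forming bonds in the imaginary mode, and C1-O6 makes up 71% of the stretching of the two forming bonds in the imaginary mode. On progress, O8-C5 stands at 11% of its change in bond order at the transition state, and C1-O6 stands at 19% of its change in bond order. The two forming bonds have made 15% of their change in bond order on average, with a synchronicity of 0.73 at the transition state. The blind forecast that the transition state would be early holds: the transition state is early.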